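Which groups sit at the reacting atoms? The reaction as drawn is `[CH:9]#[CH:2].FC(F)(F)c1ccc([S:1][OH:6])cc1>>FC(F)(F)c1ccc([S@@:1]([CH:2]=[CH2:9])=[O:6])cc1`. On the left, S1 carries O6 and an aryl ring with the trifluoromethyl group para to sulfur, and O6 carries H6. C2 and C9 belong to the other molecule, acetylene: each carries one hydrogen, and a triple bond joins them.

As drawn, from left to right, this step is a syn addition of a sulfenic acid to an alkyne over five centres, giving the vinyl sulfoxide.

Which atoms are the five centres, and which bonds are new on the product side? The five centres are S1, O6, H6, C9 and C2. C2-S1 forms between sulfur and one alkyne carbon, and C9-H6 forms at the other alkyne carbon.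

Which bond is gone? O6-H6 breaks, and H6 passes from O6 to C9.

What do the reacting atoms carry in the product? C2 bears S1 and one hydrogen, and C9 bears two hydrogens, the former H6 among them. C9-C2 is drawn as a double bond. S1 carries the aryl ring, C2 and O6, and the sulfur-oxygen bond, single in the acid, is drawn double here. S1 is drawn with a defined configuration.

The comparison is of electronic energies in the gas phase; a reaction energy is the difference between the separate, relaxed molecules of the two sides; both levels are run on one set of geometries, from B3LYP-D3(BJ)/def2-SVP.

The reaction energy of this step is -20.1 kcal/mol at B3LYP/def2-SVP, -25.3 kcal/mol at B3LYP-D3(BJ)/def2-SVP: the reaction energy shifts by -5.2 kcal/mol.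

Over 289 counted steps of this class, the median shift is -7.2 kcal/mol and eight of ten fall between -9.7 kcal/mol and -5.6 kcal/mol; this step is among those counted and lies over that span.

Given a further step of the class, its reaction energy at B3LYP/def2-SVP less 7.2 kcal/mol stands for the one at B3LYP-D3(BJ)/def2-SVP, allowing 2.5 kcal/mol, as far as that span reaches from the median; it is the shift's spread that the margin measures: how near either level comes to the true value is another matter.

This step by the rule: -20.1 kcal/mol less 7.2 kcal/mol comes to -27.3 kcal/mol; the value computed at B3LYP-D3(BJ)/def2-SVP is -25.3 kcal/mol; the two values lie 2.0 kcal/mol apart, inside the margin; since the margin is the span's longer side, a step beyond the end nearer the median can still lie inside it.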